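What is the barrier of the step `COC(=O)[C:9]1=[C:4]([Si](C)(C)C)[CH2:2][C:8](=[O:3])[CH2:7]1>>COC(=O)[C:9]([C:4]([Si](C)(C)C)=[CH2:2])=[CH2:7].[C-:8]#[O+:3]`, and how does its transition state look?

On seeing the structures the forecaster thought of a ring ketone that would give up its carbonyl unit as carbon monoxide. The step drawn here, read from left to right, is a cheletropic loss of carbon monoxide from a cyclic ketone to a diene.

The ring of `COC(=O)[C:9]1=[C:4]([Si](C)(C)C)[CH2:2][C:8](=[O:3])[CH2:7]1` has five atoms. C8 carries the carbonyl oxygen O3 and is bonded to the methylene carbons C2 and C7, while C4 bears the trimethylsilyl group and C9 bears the ester group. The bonds C2-C8 and C7-C8 break, and C8 leaves with O3. C2-C4 and C9-C7 each rise to a double bond, C8-O3 rises to a triple bond, and C4-C9 drops to a single bond. What stays behind is the diene `C=C(C(=C)[Si](C)(C)C)C(=O)OC`, next to `[C-]#[O+]`.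

The forecaster reasoned that two strong carbon-carbon single bonds must be stretched before the step could pay anything back. The payback was expected from the developing allylic delocalization and from the stronger carbon-oxygen bond. The ester group on C9 should lower the cost somewhat, and the trimethylsilyl group on C4 should offer a milder help. The forecaster mistakenly pictured radical-like character gathering on C9 and C7 as C7-C8 lengthened, though such character belongs on the ends of the allyl unit, C7 and C4, and not on its middle carbon C9. From that picture it reasoned that the ester group would be the stronger stabilizer on that side (probably wrongly, as a group on the middle carbon helps little), so C7-C8 was expected to be the longer of the two breaking bonds at the transition state. Both bonds should be stretched beyond a normal single bond and stop short of complete separation. The forecaster concluded that the transition state should be central, since the bonds would be partly stretched while the diene conjugation would be only partly developed.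

Now the height of the climb. Barriers are counted from the minimum at the reactant end of the path; unless something else is named they are given in electronic energy, in the gas phase, at ωB97X-D/def2-SVP//B3LYP-D3(BJ)/def2-SVP. The calculation arrives at a barrier in electronic energy above the minimum at the reactant end of the path at ωB97X-D/def2-SVP//B3LYP-D3(BJ)/def2-SVP in the gas phase that comes to 63.4 kcal/mol. The blind forecast of 49.0 kcal/mol for the barrier in electronic energy above the minimum at the reactant end of the path at ωB97X-D/def2-SVP//B3LYP-D3(BJ)/def2-SVP in the gas phase came out 14.4 kcal/mol too low. Next comes a reaction energy of 36.6 kcal/mol in electronic energy between the minima at the two ends of the path at ωB97X-D/def2-SVP//B3LYP-D3(BJ)/def2-SVP in the gas phase.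

The geometry is the following question. The path runs in one stage, and its saddle point carries a single imaginary frequency of 463i cm-1. The ring of the reactant has C2-C8 measuring 1.53 Å at the reactant end of the path and C7-C8 measuring 1.53 Å. At the saddle point the optimised structure has C2-C8 measuring 2.19 Å at the transition state. The forecast of 2.12 Å for C2-C8 came out 0.07 Å too short, which counts as a hit. The other breaking bond comes with C7-C8 measuring 2.10 Å. The forecast of 2.28 Å for C7-C8 came out 0.18 Å too long. The guess that C7-C8 would be the longer of the two breaking bonds does not hold. Of the stretching of the two breaking bonds in the imaginary mode, C2-C8 makes up 45%.

Next, the electrons. Bond orders are Wiberg bond orders in the IAO basis and charges are IAO charges, at B3LYP-D3(BJ)/def2-SVP. The two breaking bonds carry a bond order of 0.36 for C2-C8 at the transition state and a bond order of 0.42 for C7-C8. Along the carbon chain of the diene the computed values are a bond order of 1.47 for C2-C4, a bond order of 1.38 for C9-C7 and a bond order of 1.32 for C4-C9. The leaving unit has a bond order of 2.28 for C8-O3. The carbonyl carbon shows 0.39 e on C8 at the reactant end of the path and 0.22 e on C8 at the transition state. One methylene end shows -0.30 e on C2 at the reactant end of the path and -0.25 e on C2 at the transition state, and the other shows -0.31 e on C7 at the reactant end of the path and -0.25 e on C7 at the transition state.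

How far along the path does the saddle point stand? C2-C8 has made 63% of its change in bond order, and C7-C8 has made 57% of its change in bond order. The two breaking bonds have made 60% of their change in bond order on average. The blind forecast that the transition state would be central does not hold: the transition state is late. On the same geometries the more reliable ωB97M-V/def2-TZVP gives this step a barrier of 56.1 kcal/mol. For steps of this kind ωB97M-V/def2-TZVP puts the reaction energy about 9 kcal/mol lower than ωB97X-D/def2-SVP does, which would make it about +28 kcal/mol for this step.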